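Question: for the fragmentation `[H]/N=[C:6]1\[O:7][CH2:5][C@@H:2]1O>>[O:7]=[CH2:5].N=[C:6]=[CH:2]O`, how high is the barrier, how long are the two breaking bonds at the transition state, and where on the path does that transition state lie?

The forecaster could see the drawn structures, the list of bonds that change, the method and the medium. It could see no energy, no length and no bond order from the calculation. What the drawing shows is a ring of four atoms, C2, C5, O7 and C6. C6 carries the imine nitrogen outside the ring, and C2 carries a hydroxyl group. C2-C5 breaks and O7-C6 breaks, and these two bonds stand opposite each other in the ring. C5 therefore leaves with O7 as `[CH2:5]=[O:7]`, and C2 stays with C6 in `N=[C:6]=[CH:2]O`. In the drawing, C5-O7 rises to a double bond and C2-C6 rises to a double bond.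

The forecaster reasoned that a perfectly even four-centre process would be disfavoured by orbital symmetry, so that the two bonds should stretch unevenly and charge should separate. It reasoned that the imine nitrogen could push electron density toward C6 as the carbon-oxygen bond stretches, and that O7 would then take on alkoxide character. The forecaster expected the carbon-oxygen bond to be the more stretched of the two at the saddle point. It thought that the carbon-carbon bond would still be partly intact there. On the energy, the forecaster argued that opening a small ring should help, but that two single bonds would have to be given up while the new double bonds should pay back only part of the cost at the saddle point. On the position, the forecaster judged that partly broken bonds and partly formed double bonds should put the transition state in the middle of the path.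

Now the calculation, starting with geometry. The ring starts with C2-C5 at 1.54 Å at the reactant end of the path and O7-C6 at 1.37 Å. At the saddle point the calculation gives 2.43 Å for C2-C5 and 1.80 Å for O7-C6 at the transition state. According to the calculation, along the path the bonds change in one stage.

A word on terms comes next: by bond order is meant the Wiberg bond order in the IAO basis, by charge the IAO charge, at B3LYP-D3(BJ)/def2-SVP. For the two bonds that are given up, the calculation finds that the bond order of O7-C6 at the transition state, 0.44, is larger than that of C2-C5, 0.26. The two bonds that remain in the fragments appear as C2-C6 with a bond order of 1.41 at the transition state and C5-O7 with a bond order of 1.47. Counted as progress, C2-C5 has covered 74% of the way to its product bond order, and O7-C6 has covered 58% of the way to its product bond order. As an average, the two breaking bonds have made 66% of their change in bond order on average.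

The charges speak to the separation that the forecaster pictured. The calculation puts O7 with a charge of -0.37 e at the reactant end of the path and O7 with a charge of -0.36 e at the transition state. That charge barely changes, so the guess that O7 would take on alkoxide character does not hold. The carbon next to the nitrogen appears as C6 with a charge of 0.34 e at the reactant end of the path and C6 with a charge of 0.21 e at the transition state.

The energies need their convention: what follows is electronic energy at ωB97M-V/def2-TZVP on geometries from B3LYP-D3(BJ)/def2-SVP in the gas phase wherever nothing else is named, with each barrier counted from the minimum at the reactant end of the path. The calculation gives a barrier of 65.4 kcal/mol in electronic energy above the minimum at the reactant end of the path at ωB97M-V/def2-TZVP//B3LYP-D3(BJ)/def2-SVP in the gas phase. For the whole step it gives a reaction energy of 37.6 kcal/mol in electronic energy between the minima at the two ends of the path at ωB97M-V/def2-TZVP//B3LYP-D3(BJ)/def2-SVP in the gas phase.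

The verdicts follow, guess by guess. On the height of the climb, the blind forecast of 32.0 kcal/mol for the barrier in electronic energy above the minimum at the reactant end of the path at ωB97M-V/def2-TZVP//B3LYP-D3(BJ)/def2-SVP in the gas phase came out 33.4 kcal/mol too low. On the carbon-carbon distance, the blind forecast of 1.95 Å for C2-C5 at the transition state came out 0.48 Å too short. On the carbon-oxygen distance, the forecast of 2.05 Å for O7-C6 came out 0.25 Å too long. On the place of the saddle point along the path, the blind forecast that the transition state would be central does not hold: the transition state is late.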